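What barrier does this step have at each level of theory, and how far does the number differ from level to level? The step as drawn is `O=S(=O)(c1ccccc1)[N:2]=[N+:8]=[N-:7].C=[C:6]=[CH2:5]>>C=[C:6]1[N:7]=[N:8][N:2](S(=O)(=O)c2ccccc2)[CH2:5]1`. In the azide, N2 carries the phenylsulfonyl group through its bond to sulfur, N8 is the middle nitrogen and N7 is the terminal nitrogen. In the three-carbon partner, C5 is a methylene end and C6 is the central carbon, which also carries the other methylene group by a double bond.

The step drawn here, read from left to right, is a 1,3-dipolar cycloaddition of an azide to an alkene.

Two new bonds are needed, N2-C5 and N7-C6. In the drawn product, N2, N8, N7, C6 and C5 make up a five-membered ring with the phenylsulfonyl group on N2. C5-C6 drops to a single bond, N2-N8 drops to a single bond, and the other methylene group stays on C6 by its double bond. At the saddle point the reacting atoms form a ring of five atoms.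

The saddle point and the minima on both sides were optimised at B3LYP-D3(BJ)/def2-SVP, and every other level named below is a single point on those structures. For the energies that come now, the level is B3LYP-D3(BJ)/def2-SVP in the gas phase, the energies are given in electronic energy and a barrier is counted from the separated molecules, unless something else is named. What does each of the other levels do to the barrier, how high is the barrier at each, and what is the reaction energy?

Take the shifts one level at a time, beginning with the level that has the same basis set and the same name apart from its ending: with B3LYP-D3(BJ)/def2-SVP as the reference, B3LYP/def2-SVP//B3LYP-D3(BJ)/def2-SVP gives a barrier, counted from the separated molecules, that is 5.8 kcal/mol higher, in electronic energy in the gas phase.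

Two further single points share one functional and differ in basis set. On the first of them, with B3LYP-D3(BJ)/def2-SVP as the reference, M06-2X/6-31G(d)//B3LYP-D3(BJ)/def2-SVP gives a barrier, counted from the separated molecules, that is 3.5 kcal/mol higher, in electronic energy in the gas phase. On the second, with B3LYP-D3(BJ)/def2-SVP as the reference, M06-2X/6-311+G(d,p)//B3LYP-D3(BJ)/def2-SVP gives a barrier, counted from the separated molecules, that is 4.8 kcal/mol higher, in electronic energy in the gas phase.

Another pair has the same form. With its first member, with B3LYP-D3(BJ)/def2-SVP as the reference, ωB97X-D/def2-SVP//B3LYP-D3(BJ)/def2-SVP gives a barrier, counted from the separated molecules, that is 4.5 kcal/mol higher, in electronic energy in the gas phase. With its second, with B3LYP-D3(BJ)/def2-SVP as the reference, ωB97X-D/def2-TZVP//B3LYP-D3(BJ)/def2-SVP gives a barrier, counted from the separated molecules, that is 8.5 kcal/mol higher, in electronic energy in the gas phase.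

Now the barriers themselves, in the same sequence. The level of the geometry has a 16.2 kcal/mol barrier at B3LYP-D3(BJ)/def2-SVP in the gas phase, in electronic energy, above the separated molecules. The first single point comes out with a 22.0 kcal/mol barrier at B3LYP/def2-SVP//B3LYP-D3(BJ)/def2-SVP in the gas phase, in electronic energy, above the separated molecules. The next pair opens with a 19.7 kcal/mol barrier at M06-2X/6-31G(d)//B3LYP-D3(BJ)/def2-SVP in the gas phase, in electronic energy, above the separated molecules. Its partner stands at a 21.0 kcal/mol barrier at M06-2X/6-311+G(d,p)//B3LYP-D3(BJ)/def2-SVP in the gas phase, in electronic energy, above the separated molecules. The last pair opens with a 20.7 kcal/mol barrier at ωB97X-D/def2-SVP//B3LYP-D3(BJ)/def2-SVP in the gas phase, in electronic energy, above the separated molecules. Its partner stands at a 24.7 kcal/mol barrier at ωB97X-D/def2-TZVP//B3LYP-D3(BJ)/def2-SVP in the gas phase, in electronic energy, above the separated molecules.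

What separates the ring from the two starting molecules in energy? The level of the geometry has a -41.1 kcal/mol reaction energy at B3LYP-D3(BJ)/def2-SVP in the gas phase, in electronic energy, between the separate, relaxed molecules of the two sides. The first single point comes out with a -34.3 kcal/mol reaction energy at B3LYP/def2-SVP//B3LYP-D3(BJ)/def2-SVP in the gas phase, in electronic energy, between the separate, relaxed molecules of the two sides. The next pair has a -46.4 kcal/mol reaction energy at M06-2X/6-31G(d)//B3LYP-D3(BJ)/def2-SVP in the gas phase, in electronic energy, between the separate, relaxed molecules of the two sides and a -43.0 kcal/mol reaction energy at M06-2X/6-311+G(d,p)//B3LYP-D3(BJ)/def2-SVP in the gas phase, in electronic energy, between the separate, relaxed molecules of the two sides. The last pair has a -46.9 kcal/mol reaction energy at ωB97X-D/def2-SVP//B3LYP-D3(BJ)/def2-SVP in the gas phase, in electronic energy, between the separate, relaxed molecules of the two sides and a -40.0 kcal/mol reaction energy at ωB97X-D/def2-TZVP//B3LYP-D3(BJ)/def2-SVP in the gas phase, in electronic energy, between the separate, relaxed molecules of the two sides.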